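A: The drawing first: `[Pd:5](<-[C:6]1N(c2c(C)cc(cc2C)C)CCN1c1c(cc(C)cc1C)C)([Br:3])[CH2:4][CH2:1]c1nc(N)c2c(n1)n([C@H]1[C@H](O)[C@H](O)[C@@H]([C@@H](CO)O)O1)cn2>>[PdH:5]<-1([Br:3])(<-[C:6]2N(c3c(C)cc(C)cc3C)CCN2c2c(cc(cc2C)C)C)<-[CH:1](c2nc(N)c3c(n(cn3)[C@@H]3O[C@H]([C@@H](CO)O)[C@H]([C@H]3O)O)n2)=[CH2:4]1`. Start at the far end, at the five-membered sugar ring with its ring oxygen, its hydroxyl groups and a side chain of two carbons that carries further hydroxyl groups.

B: That ring hangs from a ring nitrogen of the purine, whose six-membered ring bears an amino group. The carbon between the two nitrogens of that six-membered ring holds C1, and C1 carries H1 and runs on to C4, which is bonded to Pd5.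

A: And what sits on the metal?

B: In the starting complex Pd5 holds a dimesityl imidazolidinylidene carbene and bromide. At the start H1 and C1 are held by Pd5 in an agostic contact that is not drawn.

A: What does the step do with all this?

B: As drawn, the step is a beta-hydride elimination at palladium. In the drawing Pd5-H1 forms while C1-H1 breaks; C1 joins Pd5 as part of the bound alkene.

A: Where do the numbers come from?

B: The origin of the coordinates and energies is a neural network potential named OrbMol v2.

A: A blind forecaster went first, given the kind of step, the drawing and a short note on the start, and no number. It reasoned that the start was already primed: the agostic hold had stretched C1-H1, leaving mainly a short slide of H1 onto the metal while C1 swung in and C1-C4 gained double-bond character. It judged C4 opposite the carbene carbon C6 an unhappy pairing of two strong donors, which the step relieved, and it found the new hydride comfortable opposite the weakly donating bromide. It took the electron-poor purine to help the new alkene accept back-donation, and it thought the mesityl rings, shielding the space above and below the plane, left this compact motion alone. Still, it reckoned that trading the agostic contact and a strong alkyl bond for a bound alkene cost something, which put the product slightly uphill of the start and the barrier small, just above the product. With the saddle lying near the product, it pictured a somewhat late transition state, with Pd5-H1 almost a finished hydride and C1-H1 substantially broken.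

B: Now the calculation. OrbMol v2 approximates ωB97M-V/def2-TZVPD; a small network taught at this level on similar steps corrected the electronic energies.

A: What did it give for the barrier?

B: Counting starts at the starting form, in gas-phase electronic energy. The step crosses a 1.2 kcal/mol barrier. The barrier comes from a single initial conformer. For the barrier the forecast came to 4.0 kcal/mol, 2.8 kcal/mol too high.

A: And the end of the step?

B: Counted from the start, the final form is 3.2 kcal/mol lower. On the end minus the start the forecaster said 2.0 kcal/mol, which is 5.2 kcal/mol too high.

A: Where is the hydrogen at the transition state?

B: C1-H1 is 1.23 Å in the reactant form and 1.62 Å at the transition state. For C1-H1 at the transition state the guess was 1.47 Å, 0.15 Å too short. At the saddle point Pd5-H1 is 1.56 Å, in the product form 1.53 Å. On Pd5-H1 in the transition state the forecaster said 1.60 Å, which is 0.04 Å too long.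

A: What do the other atoms around the metal do?

B: Pd5-C1 moves from 2.27 Å in the reactant form to 2.23 Å at the saddle point. Pd5-C4 is 2.02 Å in the reactant form, 2.12 Å in the transition structure and 2.28 Å in the product form. At the saddle point C4-C1 measures 1.40 Å; it is 1.47 Å in the reactant form and 1.36 Å in the product form. Pd5-C6 runs from 2.09 Å through 2.05 Å at the saddle to 1.99 Å. Pd5-Br3 passes from 2.47 Å through 2.52 Å in the transition structure to 2.58 Å. The angle C4-Pd5-Br3 reads 93° in the transition state, against 95° in the reactant form and 84° in the product form. On Pd5, C4 lies opposite C6 at the start and the former H1 opposite Br3 at the end; forms with the ligands rearranged were not examined.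

A: And the energies themselves?

B: In one direction, forward or back, the barrier is near the error of the method. Electronic energies hold no zero-point energy, while a hydrogen moves in this step.

A: What about the rest of the cycle?

B: The other steps of the cycle were not computed.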